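What does this silyl shift do to the bonds, atom by atom?

Start with the groups on and beside the reacting atoms, as drawn in `C[SiH:7](C)[O:2]/[CH:9]=[CH:4]\[C:6](c1ccccc1)=[O:8]>>C[SiH:7](C)[O:8]/[C:6](c1ccccc1)=[CH:4]\[CH:9]=[O:2]`.

The step drawn here, read from left to right, is a 1,5-shift of a silyl group between the two oxygens of a silyl enol ether of a 1,3-dicarbonyl compound.

Si7 in the reactant carries two methyl groups and one hydrogen, and its fourth bond runs to O2. O2 is bonded to C9, a carbon bearing one hydrogen, and C9 is double-bonded to C4, which also bears one hydrogen. C4 is joined by a single bond to C6, the carbonyl carbon of a phenyl ketone, with O8 as its oxygen and the phenyl group as its other substituent. The product is an isomer of the reactant: Si7 is bonded to O8, C6 is a vinyl carbon bearing the phenyl group, and C9 is the carbon of an aldehyde with O2 as its oxygen. O8-Si7 forms and O2-Si7 breaks, as Si7 passes from O2 to O8. C9-O2 rises to a double bond, and C6-C4 rises to a double bond. O8-C6 drops to a single bond, and C4-C9 drops to a single bond.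

The level is B3LYP-D3(BJ)/def2-SVP throughout, and the kind of energy is electronic; a solvent model enters by single points alone, on the geometries optimised in the gas phase; the zero of every barrier is the reactant at its lowest located minimum. For this step the calculation gives a barrier of 6.9 kcal/mol in a conductor-like polarizable continuum model of acetonitrile and of 6.7 kcal/mol in the SMD (solvation model based on density) continuum model of acetonitrile, and the shift is -0.2 kcal/mol. Across the 171 steps counted in this class, this change of model moves the barrier by -0.2 kcal/mol in the median; -0.3 kcal/mol to -0.2 kcal/mol covers eight of ten steps; this step belongs to those counted and lies at the upper edge of that span. As for a further step of this class, take 0.2 kcal/mol off its barrier in the conductor-like model of acetonitrile to estimate the one in the SMD model of acetonitrile; the margin on that is 0.1 kcal/mol (so far does the span reach from its median); no error of a continuum model is in that margin, only the spread of the shift. Put to this step, the rule gives 6.9 kcal/mol less 0.2 kcal/mol, or 6.7 kcal/mol: to the tenth the barrier computed in the SMD model of acetonitrile; without the 0.2 kcal/mol of the rule the gap is 0.2 kcal/mol.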